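I start from the drawings. The first reaction is `C#[C:3][O:9]C/[C:2](C)=[CH:14]/O>>C#[C:3][CH:14](O)[C:2]1(C)C[O:9]1`. The second reaction is `O[C:4](C[C:1]1([OH:12])CC[CH2:8]1)=[O:5]>>O[C:4]1([OH:5])C[C:1](=[O:12])CC[CH2:8]1`.

I take the first reaction now. What goes in? An open chain, with no ring anywhere in it. I walk along it from the alkyne end. The outer alkyne carbon bears a hydrogen. The inner alkyne carbon is C3. C3 is bonded to the ether oxygen O9. From O9 a methylene group runs to C2. C2 carries a methyl group and a double bond to C14. C14 carries a hydroxyl group and a hydrogen. I settle on a name: the molecule is an alkynyl ether at one end and an enol at the other.

Now the product side. The alkyne is still there, but C3 is bonded to C14. C14 keeps its hydroxyl group and has become a saturated carbon. C2 keeps the methyl group and the methylene group, and it is now bonded to O9. O9, the methylene carbon and C2 make a ring of three atoms. That ring is an epoxide, and it was absent at the start.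

I write the changes down. Two bonds form: C14-C3 and C2-O9. One bond breaks: O9-C3. C2-C14 drops to a single bond. Put in words, the ethynyl group has passed from oxygen to carbon, and the oxygen has found a new carbon partner. Every hydrogen stays on its atom. I mark the reacting atoms: C3, O9, C2 and C14 form a ring of four atoms at the transition state.

All barriers here stand at ωB97M-V/def2-TZVP on geometries from B3LYP-D3(BJ)/def2-SVP in the gas phase; each barrier is counted from the minimum at the reactant end of the path. Temperature 298.15 K; zero-point and thermal terms from a frequency calculation at B3LYP-D3(BJ)/def2-SVP. From electronic energy to free energy, the first reaction's barrier in kcal/mol reads 68.8 (electronic energy), 66.9 (zero-point energy added), 66.1 (enthalpy), 68.5 (free energy, harmonic, 1 atm), 67.9 (free energy, low modes after Grimme, 1 M).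

Now the second drawing, from the top. What goes in here? A cyclobutane ring with a side chain. C1 is a ring carbon. It bears a hydroxyl group, made of O12 and its hydrogen H12. It also bears the side chain. That chain is a methylene group joined to C4, a carboxylic acid carbon. C4 has a double bond to O5 and carries a hydroxyl group of its own. C8 is a ring methylene carbon bonded directly to C1.

The product side looks different. I trace its ring: C4, the side-chain methylene carbon, C1, two ring methylene carbons, C8, and back to C4. That is a ring of six atoms. C1 is now a ketone carbon, with O12 as its oxygen. C4 now bears two hydroxyl groups, and O5 with H12 makes up one of them. The molecule is a cyclohexanone with both those hydroxyl groups on C4.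

Again I write the changes down. Two bonds form: C4-C8 and O5-H12. Two bonds break: C8-C1 and O12-H12. C1-O12 rises to a double bond. C4-O5 drops to a single bond. Put in words, C8 has passed from C1 to C4, and H12 has passed from O12 to O5. The reacting atoms C4, C8, C1, O12, H12 and O5 form a ring of six atoms at the transition state.

From electronic energy to free energy, the second reaction's barrier in kcal/mol reads 64.1 (electronic energy), 60.5 (zero-point energy added), 60.0 (enthalpy), 61.9 (free energy, harmonic, 1 atm), 61.3 (free energy, low modes after Grimme, 1 M). A move of the standard state from 1 atm to 1 M changes neither free-energy barrier: one species goes in and one saddle point comes out in each reaction. Apart from the standard state, the last step moves the first reaction's barrier by -0.6 and the second's by -0.6 kcal/mol: the low modes' treatment after Grimme.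

I go back to the two drawings and hold them next to each other. Each shows a new carbon-carbon bond. Each starts with a hydroxyl group and ends with a hydroxyl group. The first reaction starts with no ring and ends with an epoxide, and its alkyne survives the change. The second reaction starts with a ring of carbons and ends with a ring of carbons, and it gains a ketone. The hydrogens of the first reaction sit on the alkyne end, the methyl group, the methylene group, the enol carbon and the hydroxyl oxygen, and each stays where it was. The hydrogens of the second reaction sit on methylene carbons and on hydroxyl oxygens, and one of them moves.

With the two drawings side by side, one or more of the bonds that form or break in the second reaction end at a hydrogen atom, in the first reaction none does; both start from one molecule and end as one; the two are paired because their electronic barriers lie within 5.0 kcal/mol, their heavy atoms within three, they share no molecule and are not of one class. In electronic energy the first reaction's barrier is the higher by 4.7 kcal/mol, in free energy (low modes after Grimme, 1 M) by 6.6 kcal/mol: the gap has grown by 1.9 kcal/mol. Zero-point energy gives +1.7, the step to enthalpy -0.3, the step to free energy +0.5 and the last step 0.0 kcal/mol to the first reaction's barrier less the second's; a plus raises the first reaction's barrier against the second's. The largest of the four parts is that of zero-point energy; that step leads in 74 of every 100 pairs of this kind (a hydrogen at the changing bonds in one reaction alone; both from one molecule to one) chosen as this one is, computed alike, in which one step leads at all. Zero-point energy shifts the second reaction's barrier by -3.6 and the first reaction's by -1.9 kcal/mol; the lower of the two steps is the second reaction's.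

In the second reaction, O12-H12 is the bond that breaks at the hydroxyl group on the ring carbon C1.

Before anything changes the first reaction has eight bonds to hydrogen as drawn, the second ten. Above 2,500 cm-1 the first reaction has eight modes in the reactant and eight at the saddle point, the second ten and nine; in both the first count equals the number of bonds to hydrogen atoms; in the second reaction one bond to hydrogen breaks, O12-H12, and one such mode is missing at the saddle point; in the first reaction none breaks and none is missing. The modes above 2,500 cm-1 move the first reaction's barrier by -0.6 and the second's by -5.5 kcal/mol: the second reaction's part is the lower; all other modes together move the first's by -1.3 and the second's by +1.9 kcal/mol. In this pair, as in 79 of 100 of its kind, the lower zero-point step is that of the reaction with a hydrogen among the atoms whose bonds form or break; here every pair of the kind is counted, whichever step leads, and only the two zero-point steps are compared. The modes above 2,500 cm-1 are the stretches of the bonds to hydrogen; in the second reaction the hydrogen whose bond breaks has no such stretch at the saddle point, and that stretch's zero-point energy comes off the barrier; all other modes together close again 3.2 kcal/mol of the gap of 4.9 kcal/mol that the modes above 2,500 cm-1 put between the two zero-point steps.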